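`C[N:7](C)[C@@:8]1(COc2ccccc2)[N:4]=[N:6]1`

Two groups sit on C8, the carbon that reacts: a dimethylamino group, bonded through N7, and a phenoxymethyl group, bonded through its methylene carbon. The reaction as drawn is `C[N:7](C)[C@@:8]1(COc2ccccc2)[N:4]=[N:6]1>>C[N:7](C)[C:8]COc1ccccc1.[N:4]#[N:6]`. As drawn, from left to right, this step is a loss of dinitrogen from a diazirine to a carbene.

What does the reactant hold around C8? The reactant, `C[N:7](C)[C:8]1(COc2ccccc2)[N:4]=[N:6]1`, contains a three-membered ring of C8, N4 and N6. N4 and N6 are joined by a double bond, each is bonded to C8, and neither bears a substituent. C8 has four bonds: to N4, to N6, to N7 and to the methylene carbon. It bears no hydrogen. N7 carries two methyl groups beside its bond to C8. The methylene carbon links C8 to the ether oxygen, and the phenyl ring stands on that oxygen.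

Which bonds change as drawn? Two bonds break, C8-N4 and C8-N6, so the three-membered ring opens. N4-N6 rises to a triple bond. No bond of the phenyl ring, the ether oxygen or the methyl groups changes.

What comes out? One molecule goes in and two come out. N4 and N6 leave as dinitrogen, `N#N`, a molecule of two atoms joined by that triple bond. The other product, `C[N:7](C)[C:8]COc1ccccc1`, is the carbene: C8 now bears two groups and nothing else, the dimethylamino group and the phenoxymethyl group.

Barriers from the reactant at its lowest located minimum, in electronic energy, in the gas phase, on geometries optimised at B3LYP-D3(BJ)/def2-SVP. +1.4 kcal/mol: by so much this step's barrier moves from B3LYP/def2-SVP, 14.9 kcal/mol, to B3LYP-D3(BJ)/def2-SVP, 16.3 kcal/mol. Over 56 steps of the class, computed alike, that change has a median of -0.2 kcal/mol; its middle eight tenths run from -0.9 kcal/mol to +0.7 kcal/mol: this step lies over the upper end of that span. Between B3LYP/def2-SVP and B3LYP-D3(BJ)/def2-SVP the class's median move is small, -0.2 kcal/mol: on a next step of this class computed alike it is the allowance that counts: 0.9 kcal/mol around the barrier at B3LYP/def2-SVP with the median added, as in eight of ten or more of these steps. This step's own sum, 14.7 kcal/mol, misses its barrier at B3LYP-D3(BJ)/def2-SVP by 1.6 kcal/mol: more than the allowance; taken as it is, the barrier at B3LYP/def2-SVP misses that at B3LYP-D3(BJ)/def2-SVP by 1.4 kcal/mol; this step is one of the 56 steps counted.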